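`N[CH-:8][NH+:9]=[CH2:6].C[CH3:2]`

Let me list the bonds. C8-C2 forms. C6-H2 forms. C2-H2 breaks. C6-N9 drops from a double to a single bond, and that is the whole job as drawn.

Now the structures. One partner is `N[CH-:8][NH+:9]=[CH2:6]`. C8 carries the formal negative charge and an amino group. N9 carries the formal positive charge and sits between C8 and C6. C6 is a methylene end, drawn with a double bond to N9. The other partner is ethane, `C[CH3:2]`. It offers C2 and one of its hydrogens, H2. The product is `C[CH2:2][CH:8](N)[NH:9][CH3:6]`. There C2 is attached to C8, the former H2 sits on C6, and C6 has become a methyl group on N9.

I count the ring of reacting atoms. C2, H2, C6, N9, C8, and back to C2. Five atoms. The three-atom chain takes both pieces of one carbon-hydrogen bond, carbon at one end and hydrogen at the other end.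

My questions. Where on the path does the transition state lie? How high is it? Does the hydrogen leave C2 as it arrives at C6, or do these two events come apart? And how does the carbon-carbon distance stand at each place I look?

I need conventions to go on. For the energies, barriers are counted from the complex of the two partners; unless something else is named they are given in electronic energy, in the gas phase, at B3LYP-D3(BJ)/def2-SVP. For the bonds, the bond orders are of Wiberg's kind, in the IAO basis.

I walk from the reactant end. The place to stop is the top. There I look at H2 between its two carbons, and at the gap from C8 to C2. The calculation gives a clear location: the transition state lies at 29% of the stretch of the path in which the bonds change. At that spot, 29% into the stretch of the path in which the bonds change, the electronic energy at B3LYP-D3(BJ)/def2-SVP in the gas phase stands at 30.3 kcal/mol above the complex of the two partners; C8-C2 is 2.55 Å long (bond order 0.27), C6-H2 is 1.37 Å long (0.52), C2-H2 is 1.45 Å long (0.44).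

So much for the height of the climb on the path itself; the calculation gives a barrier of 30.3 kcal/mol in electronic energy above the complex of the two partners at B3LYP-D3(BJ)/def2-SVP in the gas phase. With the energy taken again on the same geometry, the calculation gives a barrier of 31.7 kcal/mol in electronic energy above the complex of the two partners at ωB97M-V/def2-TZVP//B3LYP-D3(BJ)/def2-SVP in the gas phase.

Next the hydrogen question. Two bonds share H2. On their timing the calculation says that along the path C6-H2 and C2-H2 change together.

What about the carbon-carbon bond at the top? The calculation finds that at the transition state, C6-H2 is further along than C8-C2. Likewise at the transition state, C2-H2 is further along than C8-C2.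

I move on toward the product end. What remains to check is where H2 now sits and what distance still separates C8 from C2. I pick a place beyond the top and look at the same three bonds again: 73% into the stretch of the path in which the bonds change, the electronic energy at B3LYP-D3(BJ)/def2-SVP in the gas phase stands at 4.9 kcal/mol above the complex of the two partners; C8-C2 is 2.18 Å long (bond order 0.70), C6-H2 is 1.10 Å long (0.93), C2-H2 is 2.26 Å long (0.02).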